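Bonds to make and break, by atom label, come straight from the drawing: `Fc1cccc(-c2ccc[c:4]([N:2]=[N+:3]=[N-:6])[n:7]2)c1>>Fc1cccc(-c2ccc[c:4]3[n:2][n:3][n:6][n:7]23)c1`. As drawn, from left to right, this step is an azide-tetrazole ring closure. N7-N6 is the one bond to make. The drawing has no bond to break outright.

Left side: a six-membered pyridine ring with N7 as its ring nitrogen, carrying an azide chain on C4, the carbon next to N7. The chain runs N2, N3, N6. N2 is bonded to C4, N3 in the middle carries the formal plus charge, and N6 at the open end carries the formal minus charge. Both links of the chain are drawn double, N3-N6 among them, while C4-N2 is drawn single. The other ring neighbour of N7 is the carbon bearing the fluorophenyl group, whose fluorine stands meta to the bond between the two rings. The other ring neighbour of C4 is a carbon bearing hydrogen.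

Right side: one fused bicycle with the fluorophenyl group on it. The new bond joins N6, the end of the chain, to the ring nitrogen N7 and closes a five-membered ring of C4, N2, N3, N6 and N7, which is one carbon and four nitrogens: a tetrazole ring. It shares C4 and N7 with the six-membered ring. The product is drawn with zero formal charges. C4-N2, N2-N3 and N3-N6 are now all bonds of the tetrazole ring, drawn in its ring pattern. N7 has three ring neighbours: C4, N6 and the carbon bearing the fluorophenyl group.

The geometries come from B3LYP-D3(BJ)/def2-SVP and stay the same at both levels; all energies are electronic energies in the gas phase; each reaction energy is taken between the reactant and the product, each at its lowest located minimum. The reaction energy of this step is -0.2 kcal/mol at M06-2X/def2-TZVP, -2.5 kcal/mol at ωB97M-V/def2-TZVP; that is a shift of -2.3 kcal/mol. In this class, with 401 steps counted, the median shift is -2.4 kcal/mol, with eight of ten between -2.9 kcal/mol and -2.2 kcal/mol; this step is among those counted and lies inside that span. On a further step of the class, take 2.4 kcal/mol off the value at M06-2X/def2-TZVP, and the result estimates its reaction energy at ωB97M-V/def2-TZVP, with a margin of 0.5 kcal/mol (how far the span above reaches from its median); the margin tells how well the one level can stand in for the other in this class, not how accurate either is. Worked on this step, -0.2 kcal/mol less 2.4 kcal/mol makes -2.6 kcal/mol, against -2.5 kcal/mol at ωB97M-V/def2-TZVP, a gap of 0.1 kcal/mol, inside the margin.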